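The bonds to be made and broken in `C[Si](C)(C)[C:1]1=[CH:5][O:2][C@H:4]1C>>C[Si](C)(C)/[C:1](=[CH:4]/C)[CH:5]=[O:2]` all lie among C1, O2, C4 and C5: O2-C4 breaks, O2-C5 rises to a double bond, C1-C4 rises to a double bond, and C5-C1 drops to a single bond. No pair of atoms that stands unbonded in the reactant becomes bonded, so the step makes no new connection and breaks exactly one. The reactant is a four-membered ring of one oxygen and three carbons. C1 carries the trimethylsilyl group and is doubly bonded to C5, which carries a hydrogen and is joined to O2. O2 is joined to C4, which carries a hydrogen and a methyl group and is joined in turn to C1. Loss of the link between O2 and C4 leaves an open chain with the order C4, C1, C5, O2. The product is an aldehyde: O2 is the carbonyl oxygen on C5, and C5 keeps its hydrogen. C1 keeps the trimethylsilyl group and stands between the aldehyde carbon and C4. C4 keeps its hydrogen and its methyl group; it is a stereocentre in the reactant and an alkene carbon in the product. As drawn, the methyl group and the trimethylsilyl group stand on opposite sides of the double bond between C1 and C4, which places the methyl group on the same side as the aldehyde carbon. In the product the carbon-carbon double bond and the carbonyl group are conjugated through the single bond between C1 and C5. Among the four labelled atoms the reactant holds five bonding pairs: two in the double bond and one in each of the three single bonds. The product also holds five: two in each of its two double bonds and one in the single bond. The formula is unchanged and neither structure bears a formal charge, so the step is an isomerisation. Each number in a solvent rests on single points at the gas-phase geometries, in electronic energy at B3LYP-D3(BJ)/def2-SVP, and is set against the gas phase; the barrier is counted from the minimum at the reactant end of the path; up to 0.5 kcal/mol counts as about the same. For this ring opening the calculation finds a barrier of 27.8 kcal/mol in the gas phase. In acetonitrile the conductor-like model lowers the barrier by 2.0 kcal/mol and SMD lowers it by 1.7 kcal/mol. In toluene the conductor-like model lowers the barrier by 1.0 kcal/mol and SMD lowers it by 0.8 kcal/mol. In the conductor-like model the barrier comes out 1.0 kcal/mol lower in acetonitrile than in toluene. The charges are IAO charges. The labelled atoms are C1, O2, C4 and C5, the ring atoms of the reactant as drawn, and at them O2-C4 breaks, O2-C5 and C1-C4 rise to double bonds, and C5-C1 drops to a single bond. The labelled atoms bear 0.21 e more charge, whatever its sign, at the transition state than at the reactant end of the path. Take the 2,962 steps computed alike whose labelled atoms bear over 0.10 e more charge, signs aside, at the transition state: in every 100 of them acetonitrile in the conductor-like model lowers the barrier in 71, leaves it about the same in 20 and raises it in 9; this step is among the 71 with the lower barrier; in SMD acetonitrile lowers this step's barrier.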